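How high is the barrier between the two ends of this step, `C[O:1][C:5][CH2:8]c1ccccc1Cl>>C[O:1]/[CH:5]=[CH:8]/c1ccccc1Cl`?

As drawn, from left to right, this step is a 1,2-shift of hydrogen in a singlet carbene.

Read from the drawing, C5 holds the methoxy group through O1, has C8 as its one carbon neighbour and carries no hydrogen. C8 holds the chlorinated benzene ring and two hydrogens, one of them H8. H8-C8 breaks, H8-C5 forms, and C8-C5 rises to a double bond. Neither the ring nor the methoxy group leaves its carbon in the drawing. Several matters stay open. Where does H8 stand between its two carbons at the saddle point? How far has each bond changed there? Does the bond to the methoxy oxygen take part? In what follows, by bond order is meant the Wiberg bond order in the IAO basis, by charge the IAO charge, at B3LYP-D3(BJ)/def2-SVP.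

The path opens with H8-C8 at 1.11 Å at the reactant end of the path and closes on H8-C5 at 1.09 Å at the product end of the path. At the saddle point the optimised structure has lengths of 1.32 Å for H8-C5 and 1.33 Å for H8-C8 at the transition state. In terms of bond order, H8-C5 stands at 47% of its change in bond order, and H8-C8 stands at 51% of its change in bond order. The transition state is central, with a synchronicity of 0.96 at the transition state. Along the path the bonds change in one stage.

What of the bonds around the migrating hydrogen? The saddle point carries C8-C5 with a bond order of 1.38 at the transition state and O1-C5 with a bond order of 1.21.

Which way does charge shift between the two carbons as H8 crosses? For the carbon that H8 leaves, the calculation sets a charge of -0.28 e on C8 at the reactant end of the path beside a charge of -0.19 e on C8 at the transition state. For the carbon that receives H8, it sets a charge of -0.01 e on C5 at the reactant end of the path beside a charge of -0.11 e on C5 at the transition state.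

That leaves the energy of the step. Here, barriers are counted from the minimum at the reactant end of the path; unless something else is named they are given in electronic energy, in the gas phase, at ωB97M-V/def2-TZVP//B3LYP-D3(BJ)/def2-SVP. The climb to the saddle point comes out as a barrier of 21.2 kcal/mol in electronic energy above the minimum at the reactant end of the path at ωB97M-V/def2-TZVP//B3LYP-D3(BJ)/def2-SVP in the gas phase. Where does the step end? The path closes with a reaction energy of -48.8 kcal/mol in electronic energy between the minima at the two ends of the path at ωB97M-V/def2-TZVP//B3LYP-D3(BJ)/def2-SVP in the gas phase.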